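What path does the step `Cl[B:6](Cl)[CH2:3]/[CH:5]=[CH:1]/c1ccncc1>>Cl[B:6](Cl)[C@@H:1](c1ccncc1)[CH:5]=[CH2:3]` follow, and how high is its barrier?

In the reactant, B6 carries two chlorine atoms and stands on the methylene carbon C3. C3 is joined to C5, C5 is double-bonded to C1, and C1 carries a pyridine ring through the ring carbon opposite the nitrogen. In the product, B6 stands on C1, next to that same ring, and C3 has become a terminal methylene end. B6-C1 forms and B6-C3 breaks, while C5-C1 drops to a single bond and C3-C5 rises to a double bond. As drawn, from left to right, this step is a 1,3-borotropic shift of an allylboron compound.

From these structures one would expect boron to stay three-coordinate, with its empty p orbital reaching over the allyl pi system. The forecaster thought that boron would bridge C1 and C3 in a single cyclic transition state, and it expected one stage with no intermediate. The forecaster reasoned that the two chlorine atoms should make boron a strong Lewis acid and that the step should be easy on that account. It expected the electron-poor pyridine ring to stabilize partial negative character at C1 and to lower the barrier further. The forecaster argued that boron should act as an electrophile, and it inferred that B6-C1 would change before B6-C3. The forecaster reasoned that the conjugation of C5-C1 with the ring would be lost in the product, and it judged that the step would be mildly uphill. It concluded that the transition state would be late.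

Now to the calculation. Throughout, energies are given in electronic energy at B3LYP-D3(BJ)/def2-SVP in the gas phase and a barrier is counted from the minimum at the reactant end of the path, unless something else is named, and by bond order is meant the Wiberg bond order in the IAO basis, by charge the IAO charge. For B6-C1 and B6-C3, 1% into the stretch of the path in which the bonds change, the electronic energy at B3LYP-D3(BJ)/def2-SVP in the gas phase stands at 10.1 kcal/mol above the minimum at the reactant end of the path; B6-C1 is 2.60 Å long (bond order 0.10), B6-C3 is 1.58 Å long (0.95).

Where does the transition state lie? The transition state is reached at 59% of the stretch of the path in which the bonds change. The blind forecast that the transition state would be late does not hold: judged by how far the bond changes have come at the transition state, 56% on average (under 40% early, over 60% late), the transition state is central; the per cent of the stretch says where it lies on the way, which is another measure. On B6-C1 and B6-C3 there, 59% into the stretch of the path in which the bonds change, the electronic energy at B3LYP-D3(BJ)/def2-SVP in the gas phase stands at 26.0 kcal/mol above the minimum at the reactant end of the path; B6-C1 is 1.77 Å long (bond order 0.62), B6-C3 is 1.89 Å long (0.52). At 59% of that stretch the path is not yet at its end: the energy there lies 19.6 kcal/mol above the minimum at the product end of the path. The step has a 6.4 kcal/mol reaction energy in electronic energy between the minima at the two ends of the path at B3LYP-D3(BJ)/def2-SVP in the gas phase.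

How high is the barrier? The calculation gives a 22.5 kcal/mol barrier in electronic energy above the minimum at the reactant end of the path at ωB97M-V/def2-TZVP//B3LYP-D3(BJ)/def2-SVP in the gas phase. The path itself has a 26.0 kcal/mol barrier in electronic energy above the minimum at the reactant end of the path at B3LYP-D3(BJ)/def2-SVP in the gas phase. The blind forecast of 18.0 kcal/mol for the barrier in electronic energy above the minimum at the reactant end of the path at B3LYP-D3(BJ)/def2-SVP in the gas phase lies 8.0 kcal/mol under the calculated value.

Do B6-C1 and B6-C3 change together or one after the other? The blind forecast that B6-C1 would change before B6-C3 along the path has the numbers leaning for it: the bond orders at the transition state put B6-C1 ahead, though the lead is not wide enough on every measure for a firm call. The forecast that the path would run in one stage holds: the path has a single stage.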